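Look first at what sits on the reacting atoms, because here it is very little. `[NH:5]=[NH+:2][NH-:6].[CH:9]#[CH:3]>>[NH:5]1[NH:2][NH:6][CH:3]=[CH:9]1` On the left, N5, N2 and N6 form an open chain, and each of the three carries one hydrogen. N5 is double-bonded to N2, N2 bears the positive charge, and N6 bears the negative charge. Also on the left, C3 and C9 share a triple bond, and each carries one hydrogen and nothing else.

What has to change? New bonds N5-C9 and N6-C3 form, N5-N2 drops to a single bond, and C9-C3 drops to a double bond. The product is a ring of five atoms.

The step drawn here, read from left to right, is a 1,3-dipolar cycloaddition of an azimine to an alkyne.

How high should the barrier be? The forecaster reasoned that the bare alkyne offered no donor or acceptor group to shrink a frontier orbital gap. It expected the bending of the nitrogen chain and the distortion of the alkyne to cost energy before the new bonds repaid it.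

And the reaction energy? The forecaster reasoned that two pi bonds would be traded for two new sigma bonds between nitrogen and carbon. It expected delocalization in the new ring to add stabilization. The forecaster concluded that the reaction should run downhill.

Now you need the terms of the count: unless something else is named, an energy here is an electronic energy at ωB97M-V/def2-TZVP on geometries from B3LYP-D3(BJ)/def2-SVP in the gas phase, and a barrier is counted from the separated molecules. Start with the bare electronic energy, where the calculation gives a 14.7 kcal/mol barrier in electronic energy above the separated molecules at ωB97M-V/def2-TZVP//B3LYP-D3(BJ)/def2-SVP in the gas phase. The blind forecast of 18.0 kcal/mol for the barrier in electronic energy above the separated molecules at ωB97M-V/def2-TZVP//B3LYP-D3(BJ)/def2-SVP in the gas phase came out 3.3 kcal/mol too high.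

That is one number for this saddle point, and you can quote others. Zero-point energy is the vibrational energy that a molecule keeps even at absolute zero. With that term in place you have a 16.4 kcal/mol barrier in electronic energy with zero-point energy above the separated molecules at ωB97M-V/def2-TZVP//B3LYP-D3(BJ)/def2-SVP in the gas phase. Going from electronic energy to electronic energy with zero-point energy at B3LYP-D3(BJ)/def2-SVP in the gas phase raises the barrier, counted from the separated molecules, by 1.7 kcal/mol.

What about enthalpy? The step then shows a 15.1 kcal/mol barrier in enthalpy above the separated molecules at ωB97M-V/def2-TZVP//B3LYP-D3(BJ)/def2-SVP in the gas phase. Going from electronic energy to enthalpy at B3LYP-D3(BJ)/def2-SVP in the gas phase moves the barrier, counted from the separated molecules, by 0.4 kcal/mol, which counts as about the same.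

And free energy? Here you meet a 25.7 kcal/mol barrier in free energy (harmonic, 1 atm) above the separated molecules at ωB97M-V/def2-TZVP//B3LYP-D3(BJ)/def2-SVP in the gas phase. Going from electronic energy to free energy (harmonic, 1 atm) at B3LYP-D3(BJ)/def2-SVP in the gas phase raises the barrier, counted from the separated molecules, by 11.0 kcal/mol.

Treat the low modes after Grimme and you have a 25.7 kcal/mol barrier in free energy (low modes after Grimme, 1 atm) above the separated molecules at ωB97M-V/def2-TZVP//B3LYP-D3(BJ)/def2-SVP in the gas phase. Change the standard state and you have a 23.8 kcal/mol barrier in free energy (harmonic, 1 M) above the separated molecules at ωB97M-V/def2-TZVP//B3LYP-D3(BJ)/def2-SVP in the gas phase. Going from electronic energy to free energy (harmonic, 1 M) at B3LYP-D3(BJ)/def2-SVP in the gas phase raises the barrier, counted from the separated molecules, by 9.1 kcal/mol. Make both choices at once and you arrive at a 23.8 kcal/mol barrier in free energy (low modes after Grimme, 1 M) above the separated molecules at ωB97M-V/def2-TZVP//B3LYP-D3(BJ)/def2-SVP in the gas phase.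

Where does the step lead?

The step shows a reaction energy in electronic energy between the separate, relaxed molecules of the two sides at ωB97M-V/def2-TZVP//B3LYP-D3(BJ)/def2-SVP in the gas phase that comes to -53.9 kcal/mol. The blind forecast of -55.0 kcal/mol for the reaction energy in electronic energy between the separate, relaxed molecules of the two sides at ωB97M-V/def2-TZVP//B3LYP-D3(BJ)/def2-SVP in the gas phase came out 1.1 kcal/mol too low, which counts as a hit.

The path has a reaction energy in electronic energy between the minima at the two ends of the path at ωB97M-V/def2-TZVP//B3LYP-D3(BJ)/def2-SVP in the gas phase that comes to -50.5 kcal/mol.

It also has a reaction energy in electronic energy between the minima at the two ends of the path at B3LYP-D3(BJ)/def2-SVP in the gas phase that comes to -48.4 kcal/mol.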